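`[H]/N=[CH:2]\[CH:9]=O.C/[CH:7]=[CH:8]/C`

An imine nitrogen sits on C2, a formyl oxygen on C9, and one methyl group each on C7 and C8: these are the neighbours of the reacting atoms in `[H]/N=[CH:2]\[CH:9]=O.C/[CH:7]=[CH:8]/C>>[H]/N=[CH:2]\[CH:7](C)[CH:8](C)[CH:9]=O`. This step is classed by the bonds that change in it: two carbon-carbon bonds form, a carbon-carbon bond breaks and a carbon-carbon double bond becomes a single bond; the other members are steps that start from two molecules, taken from a public data set and computed anew, that share this pattern. For the class it counts which bonds change and which of them share an atom, nothing else in the molecules; no member has more than 10 non-hydrogen atoms.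

What are the two molecules? `[H]/N=[CH:2]\[CH:9]=O` is a chain of four heavy atoms: nitrogen, C2, C9, oxygen. C2 carries a hydrogen and a double bond to the nitrogen, which bears a hydrogen of its own. C9 carries a hydrogen and a double bond to oxygen. A single bond, C2-C9, joins the imine group to the formyl group. `C/[CH:7]=[CH:8]/C` is an alkene, drawn trans: C7 and C8 share the double bond, and each bears a methyl group and a hydrogen.

Which bonds change? C2-C9 breaks. C7-C2 forms, C8-C9 forms, and C8-C7 drops to a single bond. At the saddle point the reacting atoms C2, C9, C8 and C7 form a ring of four atoms.

What is new in the product? In `[H]/N=[CH:2]\[CH:7](C)[CH:8](C)[CH:9]=O` C2 bears C7 where it bore C9, and C9 bears C8 where it bore C2. The imine group and the formyl group, directly bonded in the reactant, now stand at opposite ends of a chain of four carbons that runs C2, C7, C8, C9.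

B3LYP-D3(BJ)/def2-SVP for energies, geometries and harmonic frequencies alike, ideal gases at 298.15 K and 1 atm each; in this class two molecules meet at the saddle point, and barriers count from the separated molecules. A free energy of activation holds more than the electronic barrier: the changes in zero-point energy and thermal enthalpy, and the entropy change times minus the temperature. This step's barrier goes from 48.4 kcal/mol in electronic energy to 61.4 kcal/mol in free energy: by +13.0 kcal/mol. Taken alone the entropy term amounts to +13.1 kcal/mol; joining two freely moving molecules into one unit at the saddle point trades translation and rotation for vibration. Among 186 steps of this class the correction runs from +12.2 kcal/mol to +15.2 kcal/mol in four cases of five, with +13.8 kcal/mol as its median; the step told here lies inside that range. For a further step of the class: its electronic barrier plus 13.8 kcal/mol, margin 1.6 kcal/mol: enough in at least four of five counted steps. For this step the sum is 62.2 kcal/mol, the computed barrier 61.4 kcal/mol: a gap of 0.8 kcal/mol, inside the margin.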